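`Fc1ccc([C:8]#[N+:1][O-:4])cc1.FC(F)(F)[C:5]#[CH:7]>>Fc1ccc(-[c:8]2[n:1][o:4][c:5](C(F)(F)F)[cH:7]2)cc1`

`Fc1ccc([C:8]#[N+:1][O-:4])cc1.C1CC1[C:5]#[CH:7]>>Fc1ccc(-[c:8]2[n:1][o:4][c:5](C3CC3)[cH:7]2)cc1`

As drawn, from left to right, either reaction is a 1,3-dipolar cycloaddition of a nitrile oxide to an alkyne.

Same in both reactions: the nitrile oxide. Its chain runs C8, N1, O4, with C8 triple-bonded to N1, a formal positive charge on N1 and a formal negative charge on O4. C8 also carries a benzene ring with a fluorine para to it; ring and fluorine stay as drawn throughout. The partner in both is a terminal alkyne, C5 triple-bonded to C7, with a hydrogen on C7.

Bond changes, identical for both: C8-C7 forms and O4-C5 forms, and nothing drawn breaks. C7-C5, triple in the alkyne, is drawn double in the product, and C8-N1, triple in the nitrile oxide, is drawn double there as well.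

One thing differs: the group on C5. In the trifluoromethyl member it is a carbon bearing three fluorines. In the cyclopropyl member it is a three-membered carbon ring, joined through one of its carbons. Either way the group sits directly on C5, an atom that takes on a new bond, O4-C5.

The products are isoxazoles, five-membered rings made of C8, N1, O4, C5 and C7. The fluorophenyl group stays on C8, the hydrogen stays on C7, and C5 holds the trifluoromethyl group in one product and the cyclopropyl group in the other.

The numbers compared are electronic energies at B3LYP-D3(BJ)/def2-SVP; gaps of 1.0 kcal/mol or less are left uncalled; no structure is optimised anew in the solvent model: the geometries are the gas-phase ones; a barrier means, for both members, the height above the separated molecules.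

In the gas phase the barrier is 9.0 kcal/mol for the trifluoromethyl member and 10.6 kcal/mol for the cyclopropyl member: the two lie 1.6 kcal/mol apart, and the trifluoromethyl member has the lower barrier.

The trifluoromethyl member's barrier stands at 9.4 kcal/mol and the cyclopropyl member's at 11.5 kcal/mol in a conductor-like polarizable continuum model of toluene; between the two lies a gap of 2.1 kcal/mol, the trifluoromethyl member being the lower.

Set against the gas phase, the conductor-like model of toluene moves the trifluoromethyl member's barrier by +0.4 kcal/mol and the cyclopropyl member's by +0.9 kcal/mol; with its sign, as the cyclopropyl member's barrier less the trifluoromethyl member's, the gap reads +1.6 kcal/mol and then +2.1 kcal/mol: a move of 0.5 kcal/mol.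

For the 101 pairs counted in this class, which 82 reactions make up, by size, the median move is 1.1 kcal/mol for a barrier and 0.2 kcal/mol for a gap, and eight gaps of ten move by 0.4 kcal/mol or less; among the 51 pairs with a called gap in the gas phase the order is the same in the conductor-like model of toluene for 46, the other way round for none and too close to call for 5; this pair is among those counted.

If a further pair of this class is in question, carry the gap over from the gas phase to the conductor-like model of toluene unchanged and allow 0.4 kcal/mol, which covers eight cases of ten; a barrier by itself moves by 1.1 kcal/mol in the median, at least twice as far as a gap (0.2 kcal/mol); none of these numbers says how accurate the continuum model is.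

Here the gap moves by 0.5 kcal/mol and so lies beyond the 0.4 kcal/mol that eight of ten keep; the trifluoromethyl member has the lower barrier in the gas phase and in the conductor-like model of toluene alike: the order holds.

How often such an estimate holds was counted on some computed cases of the class; for further cases it may hold less often.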